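The forecaster's first thought went to the bonds that this drawing asks for: `C[CH:5]=[N+:8]=[N-:1].COC[C:2]1=[CH:3]CCC1>>COC[C@@:2]12CCC[C@@H:3]1[C@H:5](C)[N:8]=[N:1]2`.

Two new bonds form, C5-C3 and N1-C2. C5-N8 drops to a single bond, and so does C3-C2. A ring of five atoms closes through C2, C3, C5, N8 and N1, fused to the existing carbocycle. In the diazo chain, N8 stands between C5 and N1, with the formal positive charge on N8 and the formal negative charge on N1. C5 bears a methyl group and one hydrogen. C3 bears one hydrogen, while C2 bears the methoxymethyl group. In the product, C2 is bonded to N1, C3, the side-chain methylene and a ring methylene, with no hydrogen left.

The step drawn here, read from left to right, is a 1,3-dipolar cycloaddition of a diazo compound to an alkene.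

Partner A is `C[CH:5]=[N+:8]=[N-:1]`, which bears N1, C5 and N8, and partner B is `COC[C:2]1=[CH:3]CCC1`, which bears C2 and C3.

How high should the climb be? The forecaster reasoned that the high-lying occupied orbital of the diazo compound would meet the empty orbital of the alkene. It judged an unactivated alkene to be a poor partner for that orbital. The methyl group on C5 and the methoxymethyl group on C2 should add further cost. The barrier should therefore stand above that of the simplest diazoalkane with ethylene.

How long should the forming bonds be at the transition state? The forecaster pictured C5 as the nucleophilic end of the diazo compound. It expected C5-C3 to be the shorter of the two. It reasoned that N1-C2 would trail, since that bond would lead to a carbon becoming quaternary.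

And what should the transition state look like? The forecaster reasoned that the step would be strongly exothermic, since two sigma bonds would replace two weaker pi bonds. It concluded that the transition state should come early, with both forming bonds still long.

Does the path pause at an intermediate? In the calculation, the path runs in one stage.

That leaves one saddle point to examine, beginning with its carbon-carbon contact. The optimised structure has C5-C3 measuring 2.29 Å at the transition state. The forecast of 2.20 Å for C5-C3 came out 0.09 Å too short, which counts as a hit.

Next comes the contact between nitrogen and the substituted ring carbon. The same structure has N1-C2 measuring 2.29 Å. The forecast of 2.50 Å for N1-C2 came out 0.21 Å too long. For comparison, the finished ring has C5-C3 measuring 1.55 Å at the product end of the path and N1-C2 measuring 1.50 Å.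

Lengths alone leave open how much bonding exists at the saddle point, and a convention is needed for that question: bond orders are Wiberg bond orders in the IAO basis and charges are IAO charges, at B3LYP-D3(BJ)/def2-SVP. The new contacts appear as C5-C3 with a bond order of 0.33 at the transition state and N1-C2 with a bond order of 0.27. Among the bonds present from the start, the same structure has C5-N8 with a bond order of 1.28, C3-C2 with a bond order of 1.53 and N8-N1 with a bond order of 2.26. C5-C3 has made 34% of its change in bond order, and N1-C2 has made 28% of its change in bond order. The two forming bonds have made 31% of their change in bond order on average. The blind forecast that the transition state would be early holds: this is an early transition state.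

Has charge moved between the two molecules by then? Partner A has given up 0.07 e of charge at the transition state, and partner B has taken up 0.07 e of charge at the transition state.

What remains is the energy, which needs its own convention: unless something else is named, an energy here is an enthalpy at ωB97M-V/def2-TZVP on geometries from B3LYP-D3(BJ)/def2-SVP in the gas phase and a barrier is counted from the separated molecules. Reshaping the diazo compound takes 18.0 kcal/mol of electronic energy to distort partner A into its transition-state shape at B3LYP-D3(BJ)/def2-SVP in the gas phase. Reshaping the alkene takes 7.5 kcal/mol of electronic energy to distort partner B into its transition-state shape at B3LYP-D3(BJ)/def2-SVP in the gas phase. Against these costs stands an electronic interaction energy of -15.5 kcal/mol between the two distorted partners at the transition state at B3LYP-D3(BJ)/def2-SVP in the gas phase. Across the whole step, the calculation arrives at a reaction energy that comes to -41.2 kcal/mol between the separate, relaxed molecules of the two sides, in enthalpy at ωB97M-V/def2-TZVP//B3LYP-D3(BJ)/def2-SVP in the gas phase.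

Only the height of the barrier is still open. On the geometries optimised at B3LYP-D3(BJ)/def2-SVP, the saddle point's and those of the minima on both sides, the barrier in enthalpy above the separated molecules in the gas phase comes to 10.8 kcal/mol at B3LYP-D3(BJ)/def2-SVP, 19.4 kcal/mol at B3LYP/6-31G(d), 13.9 kcal/mol at B3LYP-D3(BJ)/def2-TZVP, 13.9 kcal/mol at ωB97X-D/def2-SVP and 14.8 kcal/mol at ωB97M-V/def2-TZVP. The blind forecast of 19.0 kcal/mol for the barrier in enthalpy above the separated molecules at ωB97M-V/def2-TZVP//B3LYP-D3(BJ)/def2-SVP in the gas phase came out 4.2 kcal/mol too high.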